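`C[C@@H:7]1[CH:1]=[C:9](c2ccc(F)cc2)[CH2:3][N:5]=[N:4]1>>C/[CH:7]=[CH:1]\[C:9](c1ccc(F)cc1)=[CH2:3].[N:5]#[N:4]`

`C[C@@H:7]1[CH:1]=[C:9](C(=O)C(F)(F)F)[CH2:3][N:5]=[N:4]1>>C/[CH:7]=[CH:1]\[C:9](C(=O)C(F)(F)F)=[CH2:3].[N:5]#[N:4]`

Read from left to right, both reactions drawn here are of one class: each is a retro-Diels-Alder loss of dinitrogen from a 3,6-dihydropyridazine to a diene.

Same in both: the ring and what happens to it. Each reactant is a six-membered ring holding two neighbouring nitrogens joined by a double bond, plus one carbon-carbon double bond. Going round: N4 is bonded to C7, a stereocentre carrying a methyl group and a hydrogen; C7 is bonded to C1; C1 is double-bonded to C9; C9 is singly bonded to C3, a methylene; and C3 is bonded to N5, the double-bond partner of N4. Two bonds break, C7-N4 and C3-N5, and none forms between separate atoms. C7-C1 rises to a double bond, C9-C3 rises to a double bond, C1-C9 drops to a single bond, and N5-N4 rises to a triple bond. The one change is the group on C9. In the 4-fluorophenyl member, C9 carries a benzene ring with fluorine opposite the point of attachment; in the trifluoroacetyl member, C9 carries a carbonyl carbon bearing a trifluoromethyl group. C9 keeps all its neighbours, and its neighbour C3 is a carbon of a breaking bond. The products are dinitrogen, from N4 and N5, and an open-chain diene that keeps the methyl group on C7 and the changed group on C9.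

The energies at both levels rest on the geometries optimised at B3LYP-D3(BJ)/def2-SVP; both members' barriers are counted from the reactant at its lowest located minimum; electronic energy and the gas phase apply to every barrier here; gaps of 1.0 kcal/mol or less are left uncalled.

The barriers at B3LYP/def2-SVP are 14.9 kcal/mol for the 4-fluorophenyl member and 12.4 kcal/mol for the trifluoroacetyl member, a gap of 2.5 kcal/mol with the trifluoroacetyl member as the lower.

At B3LYP-D3(BJ)/def2-SVP one finds a barrier of 14.4 kcal/mol for the 4-fluorophenyl member and of 12.0 kcal/mol for the trifluoroacetyl member, a gap of 2.4 kcal/mol with the trifluoroacetyl member as the lower.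

From B3LYP/def2-SVP to B3LYP-D3(BJ)/def2-SVP the 4-fluorophenyl member's barrier moves by -0.5 kcal/mol and the trifluoroacetyl member's by -0.4 kcal/mol; taken as the trifluoroacetyl member's barrier less the 4-fluorophenyl member's, the gap is -2.5 kcal/mol at B3LYP/def2-SVP and -2.4 kcal/mol at B3LYP-D3(BJ)/def2-SVP, a move of 0.1 kcal/mol.

Taking the counted pairs of the class together, 315 pairs of 253 reactions, the same change of level moves a barrier by 0.4 kcal/mol in the median and a pair's gap by 0.3 kcal/mol, sizes without sign; eight of ten gaps move by 0.8 kcal/mol or less; 159 of the pairs have a gap that is called at B3LYP/def2-SVP: at B3LYP-D3(BJ)/def2-SVP the order is kept in 128 of these, turned round in 1 and too close to call in 30; this pair is among those counted.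

Where a further pair of the class comes in, carry the gap over from B3LYP/def2-SVP to B3LYP-D3(BJ)/def2-SVP unchanged and allow 0.8 kcal/mol, which covers eight cases of ten; a single barrier moves further, though by less than twice as much: 0.4 kcal/mol in the median against 0.3 kcal/mol; none of these numbers says how accurate either level is.

This pair's own move of the gap, 0.1 kcal/mol, lies within the 0.8 kcal/mol that covers eight cases of ten; and the order stands: the lower barrier is the trifluoroacetyl member's at B3LYP/def2-SVP and at B3LYP-D3(BJ)/def2-SVP.

How often such an estimate holds was counted on some computed cases of the class; for further cases it may hold less often.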